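In `[H]/N=[C:7](/N)[C:3](=O)[O:1][CH:2]=O>>O=[C:3]=[O:1].[H]/N=[C:7](/N)[CH:2]=O`, an imino group and an amino group sit on C7, a carbonyl oxygen sits on C3, next to C7, and C2 bears a hydrogen and a carbonyl oxygen. Sorted by what happens to the bonds, this step stands with steps that start from one molecule, from two public data sets, recomputed alike, in which likewise a carbon-carbon bond forms, a carbon-carbon bond breaks, a carbon-oxygen bond breaks and a carbon-oxygen single bond becomes a double bond. For the class it counts which bonds change and which of them share an atom, nothing else in the molecule; no member has more than 10 non-hydrogen atoms. The reactant is a mixed anhydride of formic acid: O1 links the formyl carbon C2 to the acyl carbon C3, and C3 is attached directly to the amidine carbon C7. These four atoms make up one chain, C7, C3, O1, C2, with C7 and C2 at its ends. The two outer bonds of that chain are lost: C3-C7 breaks and C2-O1 breaks. The new bond C7-C2 forms between the ends of the chain, and C3-O1, its middle bond, rises to a double bond. At the saddle point the reacting atoms C7, C3, O1 and C2 form a ring of four atoms. Two molecules result. One is carbon dioxide, with C3 doubly bonded to O1 and to its carbonyl oxygen. The other is an amidine in which C7 now bears the formyl group in place of the acyl carbon. Barriers from the minimum at the reactant end of the path, in electronic energy, in the gas phase, on geometries optimised at B3LYP-D3(BJ)/def2-SVP. The barrier of this step: 63.9 kcal/mol at B3LYP-D3(BJ)/def2-SVP; 66.7 kcal/mol at ωB97M-V/def2-TZVP; the move, +2.8 kcal/mol. The 107 steps of its class computed alike show +3.0 kcal/mol in the median for that change, eight of ten between +0.7 kcal/mol and +5.0 kcal/mol: this step lies inside that span. For a next step of this class computed alike, add the class's median to its barrier at B3LYP-D3(BJ)/def2-SVP and allow 2.3 kcal/mol either way for the barrier at ωB97M-V/def2-TZVP: of the steps counted, eight of ten or more bear that out. Taken as it is, this step's barrier at B3LYP-D3(BJ)/def2-SVP misses the one at ωB97M-V/def2-TZVP by 2.8 kcal/mol; the sum with the median, 66.9 kcal/mol, is 0.2 kcal/mol off, within the allowance. This step is one of the 107 steps counted.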